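`COC(=O)[C:9]1=[C:8](Br)[N:5](C)[C:7](=[O:10])[C:6]1=[O:2]`

Start with what sits around the reacting atoms. The ring has five atoms: N5, C7, C6, C9 and C8. N5 carries a methyl group and stands between C7 and C8. C7 is a carbonyl carbon bearing O10, and its neighbour C6 is a second carbonyl carbon bearing O2, which puts the two carbonyls side by side in the ring. C9 carries the methyl ester group and is double-bonded to C8. C8 carries the bromine and is bonded to N5. C7 is the atom to keep an eye on, with N5 on one side and C6 on the other.

The step as drawn: `COC(=O)[C:9]1=[C:8](Br)[N:5](C)[C:7](=[O:10])[C:6]1=[O:2]>>COC(=O)[C:9](/[C:8](Br)=[N:5]/C)=[C:6]=[O:2].[C-:7]#[O+:10]`.

As drawn, from left to right, this step is a loss of carbon monoxide from a pyrrole-2,3-dione to an imidoylketene.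

Reading the two sides against each other: two bonds break, N5-C7 and C7-C6. C7 leaves with O10 as carbon monoxide. The four ring atoms left behind, N5, C8, C9 and C6, form an open chain that still has the methyl group on N5, the bromine on C8 and the ester group on C9. In that chain N5-C8 rises to a double bond, C6-C9 rises to a double bond, and C9-C8 drops to a single bond; in the carbon monoxide, C7-O10 rises to a triple bond.

From the structures one would expect the two breaking bonds to behave differently. The forecaster reasoned that C7-C6 would be the weak one because it linked two carbonyl carbons. The forecaster argued that N5-C7 would resist stretching because it was an amide bond strengthened by the nitrogen lone pair. C6 should slide toward its ketene geometry as C7-C6 stretched. That would leave C7-C6 lengthening first and N5-C7 loosening only afterward. The acyl-acyl bond should be essentially gone before the amide bond yielded. The forecaster concluded that the path would run in two stages through one saddle. The forecaster reasoned that the ring would lose conjugative stabilisation and that the step would be uphill, and it expected a late saddle from that. The forecaster assumed that this step would need strong heating, and it inferred its barrier from that.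

Now the path. What follows is electronic energy at B3LYP-D3(BJ)/def2-SVP in the gas phase wherever nothing else is named, with each barrier counted from the minimum at the reactant end of the path. The bond orders are of Wiberg's kind, in the IAO basis. Two bonds carry the story here, N5-C7 and C7-C6, both on C7. First stop is a point near the start of the stretch, with those two bonds in view. 2% into the stretch of the path in which the bonds change, the electronic energy at B3LYP-D3(BJ)/def2-SVP in the gas phase stands at 10.6 kcal/mol above the minimum at the reactant end of the path; N5-C7 is 1.46 Å long (bond order 1.00), C7-C6 is 1.68 Å long (0.80).

Where on this stretch does the saddle sit? The transition state lies at 54% of the stretch of the path in which the bonds change. On its position, the blind forecast that the transition state would be late holds: judged by how far the bond changes have come, the transition state is late.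

How high is it? The calculation gives a barrier of 41.0 kcal/mol in electronic energy above the minimum at the reactant end of the path at B3LYP-D3(BJ)/def2-SVP in the gas phase. Beside it comes a barrier of 39.6 kcal/mol in electronic energy above the minimum at the reactant end of the path at ωB97M-V/def2-TZVP//B3LYP-D3(BJ)/def2-SVP in the gas phase. The blind forecast of 36.0 kcal/mol for the barrier in electronic energy above the minimum at the reactant end of the path at B3LYP-D3(BJ)/def2-SVP in the gas phase was 5.0 kcal/mol too low.

Do N5-C7 and C7-C6 change together or one after the other? Each bond has its own midpoint to check. N5-C7 is half changed at 32% of the stretch of the path in which the bonds change, and C7-C6 is half changed at 43% of that stretch. Concerning the sequence, the blind forecast that C7-C6 would change before N5-C7 along the path has these numbers leaning against it: they put N5-C7 ahead, though not by enough on every measure for a firm call. The forecast that the path would run in two stages does not hold: the path runs in one stage.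

One more look at the same two bonds, past the saddle. 99% into the stretch of the path in which the bonds change, the electronic energy at B3LYP-D3(BJ)/def2-SVP in the gas phase stands at 35.3 kcal/mol above the minimum at the reactant end of the path; N5-C7 is 2.50 Å long (bond order 0.09), C7-C6 is 2.72 Å long (0.04). At 99% of that stretch the path is not yet at its end: the energy there lies 6.8 kcal/mol above the minimum at the product end of the path. The step carries a 28.5 kcal/mol reaction energy in electronic energy between the minima at the two ends of the path at B3LYP-D3(BJ)/def2-SVP in the gas phase. With the geometries unchanged, a better level, ωB97M-V/def2-TZVP, gives this step a reaction energy of +21.2 kcal/mol.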